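`C1=CC[CH:8]([C:4]#[N:5])C1`

Question: which of the bonds N5-C8 and C4-C8 forms and which breaks in `C1=CC[CH:8]([C:4]#[N:5])C1>>C1=CC[CH:8]([N+:5]#[C-:4])C1`, and what barrier does the step carry? The steps classed with this one are steps that start from one molecule, taken from two public data sets and computed anew; they share one pattern of bonds with it: a carbon-nitrogen bond forms and a carbon-carbon bond breaks. Of a structure only the changing bonds, and which of them have an atom in common, decide on membership; 10 non-hydrogen atoms is the largest member's size. The reactant is a cyclopentene with a cyano group on the ring, a five-membered carbocycle with one carbon-carbon double bond. C8 is the ring carbon that bears the cyano group; it also bears one hydrogen, and a methylene group joins it on each side to an alkene carbon. C4 is the carbon of the cyano group, with C8 as its single-bond neighbour and N5 as its triple-bond neighbour. N5 is the terminal atom of the chain C8, C4, N5; it has no other neighbour, and every atom of the reactant is free of formal charge. No hydrogen sits on C4 or N5. N5 stands two bonds from C8, and the two ends of this chain of three atoms are the atoms joined in the step: N5-C8 forms, and C4-C8 breaks. The reactant and the product are isomers. What is new in the product is an isocyanide group on the ring: C8 bears N5 where it bore C4, N5 carries a formal positive charge, and C4 is now the terminal atom, with a formal negative charge. Both barriers count from the minimum at the reactant end of the path, at B3LYP-D3(BJ)/def2-SVP in the gas phase, with geometries and harmonic frequencies of that level; in this class one molecule passes through the saddle point. A barrier with zero-point energy is the electronic barrier plus the change in the energy that vibrations retain at absolute zero. This step's barrier: 64.1 kcal/mol in electronic energy, 61.9 kcal/mol with zero-point energy; the correction is -2.2 kcal/mol. Four in five of 250 counted steps of the class show a correction from -3.1 kcal/mol to -1.7 kcal/mol, median -2.1 kcal/mol; this step's correction lies inside that range. An estimate for a further step of the class: its electronic barrier with 2.1 kcal/mol taken off, give or take 1.0 kcal/mol; at least four counted steps in five bear that out. On this step the rule predicts 62.0 kcal/mol, the calculation finds 61.9 kcal/mol, 0.1 kcal/mol away, inside the margin.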